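How high is the barrier to turning this amide about its axis? We begin at the whiteboard with the drawing.

`O=S(NC1CCCC1)(c1cc(-c2csc(=O)[nH]2)c[c:4]([NH:3][C:5]([CH:1]2CC2)=[O:6])c1C)=O`

On the carbonyl carbon C5 sit O6 and a cyclopropyl group through C1, and on N3 sit H3 and the ring carbon C4. That ring is a benzene ring with a methyl group beside C4, a cyclopentyl sulfonamide next along, and a thiazolone ring further round. The motion is a turn around the carbon-nitrogen bond in an N-aryl amide. We take C5-N3 as the axis and follow H3 and C4 around it. The origin of both geometries and energies is OrbMol v2, a neural network potential.

The forecaster saw a note on the starting form, the drawing and the kind of step, and no number. It read the start as the less favoured cis arrangement of a secondary amide, with C4 opposite O6 and facing the cyclopropyl group across C5-N3, and took the end as the usual trans arrangement, which made the motion downhill. It granted that aryl amides care less about this choice than alkyl amides, yet relief of crowding and a weak contact between the ring's ortho hydrogen and O6 still pulled toward the end, even with the ortho methyl twisting the ring and weakening that contact on a single face. The barrier, it reasoned, came from breaking the overlap between the nitrogen lone pair and the carbonyl. The aryl group competed for that lone pair, the electron-poor ring with its sulfonamide more strongly, although the ortho twist partly offset this, and the cyclopropyl group donated into the carbonyl and took a little off the resonance lost on rotation. With the start above the end, it placed the climb from the start below the reverse one. At the saddle point it had C5-N3 losing its partial double-bond character and stretching.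

We turn to the calculation. Barriers count from the first minimum, in gas-phase electronic energy, where nothing else is named. The step demands a climb of 12.7 kcal/mol in electronic energy to the saddle point, and our tally gives a barrier of 12.4 kcal/mol in free energy (298 K, one atmosphere, Grimme's treatment of low modes). The path was traced from a single starting conformer. The forecast of 14.0 kcal/mol for the barrier in electronic energy proved 1.3 kcal/mol too high. OrbMol v2 was built to copy ωB97M-V/def2-TZVPD. The step ends 2.3 kcal/mol below its start in electronic energy. On end minus start in electronic energy the forecaster named -3.0 kcal/mol, which is 0.7 kcal/mol too low. The same top gives a barrier of 15.0 kcal/mol in electronic energy for the way back.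

Now we trace the geometry on the board. H3 and C4 trade places: H3 is on the side of O6 at the start, C4 at the end. At the transition state H3 and C4 straddle the carbonyl plane and lean toward O6. The dihedral angle O6-C5-N3-H3 reads 72° at the saddle, against about 5° at the start and about 180° at the end. At the transition state the dihedral angle O6-C5-N3-C4 comes to -60°; it is about -165° at the start and about 0° at the end. C4-N3 turns as well on the way. Only one of the two ways over the top was followed. The sum of the three bond angles at N3 goes from 360° at the start to about 340° at the saddle and to 360° at the end. C5-O6 is 1.22 Å at the start, 1.20 Å at the transition state and 1.22 Å at the end. C5-N3 moves from 1.38 Å through 1.45 Å in the transition structure to 1.38 Å. The guess for the axis at the saddle point, 1.43 Å, proved 0.02 Å too short.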